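Look at the two molecules as drawn before you think about any energy. In `COC(=O)[C:3](C#N)=[N+:5]=[N-:4]` the carbon C3 carries a methyl ester group and a cyano group and is joined to N5, which leads on to the terminal N4. In `NC(=O)[CH:7]=[CH2:8]` the carbon C7 bears the amide group, and C8 is a plain methylene end. Which bonds must be made? C3-C7 forms and N4-C8 forms, and the result is `COC(=O)[C@:3]1(C#N)[N:5]=[N:4][CH2:8][C@H:7]1C(N)=O`. The reacting atoms make a ring of five atoms at the transition state.

What would you say without a computer? The forecaster reasoned that the ester and cyano groups leave the diazo partner poor in electrons, and it reasoned that the amide does the same to the alkene. The forecaster thought that two partners of this kind are badly paired, so the barrier should lie toward the top of the range for such cycloadditions. It also expected a cost from joining the two substituted carbons and from C3 giving up its conjugation with its two groups. For the reaction energy the forecaster argued that two pi bonds are exchanged for two sigma bonds, which should release energy. The forecaster thought that the lost stabilisation of the diazo partner would take some of that release away.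

Now a convention: unless something else is named, an energy here is an electronic energy at ωB97M-V/def2-TZVP on geometries from B3LYP-D3(BJ)/def2-SVP in the gas phase, and a barrier is counted from the separated molecules. For this saddle point the calculation finds an 18.3 kcal/mol barrier in electronic energy above the separated molecules at ωB97M-V/def2-TZVP//B3LYP-D3(BJ)/def2-SVP in the gas phase. On the height of the climb, the blind forecast of 22.0 kcal/mol for the barrier in electronic energy above the separated molecules at ωB97M-V/def2-TZVP//B3LYP-D3(BJ)/def2-SVP in the gas phase came out 3.7 kcal/mol too high. Across the whole step you have a reaction energy of -29.4 kcal/mol in electronic energy between the separate, relaxed molecules of the two sides at ωB97M-V/def2-TZVP//B3LYP-D3(BJ)/def2-SVP in the gas phase. The blind forecast of -21.0 kcal/mol for the reaction energy in electronic energy between the separate, relaxed molecules of the two sides at ωB97M-V/def2-TZVP//B3LYP-D3(BJ)/def2-SVP in the gas phase came out 8.4 kcal/mol too high.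

From where else can you count? The two partners form a complex, and from that zero the same saddle point shows a 26.8 kcal/mol barrier in electronic energy above the complex of the two partners at ωB97M-V/def2-TZVP//B3LYP-D3(BJ)/def2-SVP in the gas phase.

What do other levels make of the same geometries? Here, with the saddle point and the minima on both sides kept as optimised at B3LYP-D3(BJ)/def2-SVP, the barrier in electronic energy above the separated molecules in the gas phase comes to 12.0 kcal/mol at B3LYP-D3(BJ)/def2-SVP, 16.3 kcal/mol at B3LYP-D3(BJ)/def2-TZVP, 14.5 kcal/mol at M06-2X/6-31G(d), 18.6 kcal/mol at ωB97X-D/6-311+G(d,p) and 18.3 kcal/mol at ωB97M-V/def2-TZVP. Against the geometry's own level, in electronic energy in the gas phase, the change from B3LYP-D3(BJ)/def2-SVP to M06-2X/6-31G(d)//B3LYP-D3(BJ)/def2-SVP raises the barrier, counted from the separated molecules, by 2.5 kcal/mol. Going to the triple-zeta basis, in electronic energy in the gas phase, the change from B3LYP-D3(BJ)/def2-SVP to B3LYP-D3(BJ)/def2-TZVP//B3LYP-D3(BJ)/def2-SVP raises the barrier, counted from the separated molecules, by 4.4 kcal/mol. Finally, in electronic energy in the gas phase, the change from B3LYP-D3(BJ)/def2-SVP to ωB97X-D/6-311+G(d,p)//B3LYP-D3(BJ)/def2-SVP raises the barrier, counted from the separated molecules, by 6.6 kcal/mol.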